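What can I read off this step from its structures, `[CH:5]#[N+:7][O-:8].CC[C:3]#[C:2]C>>CC[c:3]1[o:8][n:7][cH:5][c:2]1C`?

Start with the groups at the reacting atoms. In `C[C:2]#[C:3]CC`, the alkyne carbon C3 carries an ethyl group and the alkyne carbon C2 carries a methyl group. In `[CH:5]#[N+:7][O-:8]`, C5 carries one hydrogen, and N7 stands between C5 and O8, with a formal positive charge on N7 and a formal negative charge on O8.

As drawn, from left to right, this step is a 1,3-dipolar cycloaddition of a nitrile oxide to an alkyne.

The product `CC[c:3]1[o:8][n:7][cH:5][c:2]1C` is an isoxazole, a five-membered ring of C2, C3, O8, N7 and C5. Two new bonds close that ring: C5-C2 joins the carbon end of the nitrile oxide to the methyl-bearing alkyne carbon, and O8-C3 joins its oxygen to the ethyl-bearing alkyne carbon. The product has no triple bond and is drawn with no formal charges.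

A reaction energy is the difference between the separate, relaxed molecules of the two sides; only the level of the energy changes: the geometries are those of B3LYP-D3(BJ)/def2-SVP; the energies are electronic, in the gas phase.

At B3LYP-D3(BJ)/def2-SVP this step's reaction energy is -80.2 kcal/mol; at B3LYP-D3(BJ)/def2-TZVP it is -75.0 kcal/mol: the reaction energy shifts by +5.2 kcal/mol.

Over 231 counted steps of this class, the shift has a median of +6.5 kcal/mol, eight of ten from +5.4 kcal/mol to +7.7 kcal/mol; this step, one of those counted, lies under that span.

For a further step of this class, add 6.5 kcal/mol to the value at B3LYP-D3(BJ)/def2-SVP, and the result estimates its reaction energy at B3LYP-D3(BJ)/def2-TZVP, give or take 1.2 kcal/mol, as far as that span reaches from the median; the margin is on the shift between the two levels alone, not on how accurate either level is.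

On this step: -80.2 kcal/mol plus 6.5 kcal/mol gives -73.7 kcal/mol, where B3LYP-D3(BJ)/def2-TZVP gives -75.0 kcal/mol; 1.3 kcal/mol apart, outside the margin.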